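I begin with what the forecaster could see. It had the two drawn structures, the list of bonds that change, the level and the medium. It had no number from the calculation. I want to keep that line clear before I go on.

Here is the step as drawn: `C=[C:2]=[CH:5][C:7](N)(O)[C:8](C)=O>>C=[C:2]([C:8](C)=O)/[CH:5]=[C:7](\N)O`. I read the reactant. C2 is the middle carbon of an allene. C5 sits next to it and carries one hydrogen. C7 is bonded to C5, to an amino group, to a hydroxy group and to C8. C8 is the carbonyl carbon of an acetyl group. Now the product. The acetyl group stands on C2. So C8-C2 forms and C7-C8 breaks. C7-C5 rises to a double bond. C2-C5 drops to a single bond. The reacting atoms C2, C5, C7 and C8 make a ring of four atoms at the transition state. I commit to that reading.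

Next, the forecast. The forecaster reasoned that the lone pairs of the nitrogen and the oxygen on C7 would ease the loosening of the bond to the acetyl carbon. It thought that the acetyl carbon could engage through its carbonyl pi system and so avoid a costly geometry. The forecaster concluded that the barrier should be appreciable but within reach. For the geometry, the forecaster pictured the acetyl carbon bridging C7 and C2. It expected both partial bonds to be long and close to each other in length. It reasoned that a strong release of energy would pull the saddle point toward the reactant side, so the breaking bond should be the shorter of the two. It thought that the cyclic shape would keep the two distances in one range. The forecaster judged the transition state to be central.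

Now the calculation. I look at geometry first. The saddle point shows C8-C2 at 1.93 Å and C7-C8 at 1.93 Å at the transition state. I need a convention before I quote bond orders: the charges are IAO charges and the bond orders are of Wiberg's kind, in the IAO basis, at B3LYP-D3(BJ)/def2-SVP on the data set's geometries. The calculation gives a C8-C2 bond order of 0.44 at the transition state and a C7-C8 bond order of 0.42. On how far each has changed: C8-C2 stands at 46% of its change in bond order, and C7-C8 stands at 55% of its change in bond order. On the pair as a whole: the two forming and breaking bonds have made 50% of their change in bond order on average. The other two bonds of the ring show a C7-C5 bond order of 1.15 and a C2-C5 bond order of 1.27. The calculation also gives a synchronicity of 0.91 at the transition state.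

Now I need energies, and a convention for them: unless something else is named, an energy here is an electronic energy at B3LYP-D3/TZVP in the gas phase, and a barrier is counted from the reactant as the data set optimised it on its own. The RGD1 data set gives the energies, at B3LYP-D3/TZVP; ours, on the set's geometries, are the bond orders and charges, at B3LYP-D3(BJ)/def2-SVP; the set assigned the saddle point to this reaction with a trained classifier, and it reports no path followed from it at a DFT level. The calculation gives a 60.1 kcal/mol barrier in electronic energy at B3LYP-D3/TZVP in the gas phase (above the reactant as the data set optimised it on its own). Between the two sides it gives a reaction energy in electronic energy at B3LYP-D3/TZVP in the gas phase (between the molecules of the two sides, each as the data set optimised it on its own) that comes to -20.5 kcal/mol. For the way back it gives a reverse barrier of 80.5 kcal/mol in electronic energy at B3LYP-D3/TZVP in the gas phase (above the product as the data set optimised it on its own).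

I go through the verdicts one at a time. On the forming bond: the blind forecast of 2.20 Å for C8-C2 at the transition state was 0.27 Å too long. On the breaking bond: the forecast of 2.10 Å for C7-C8 was 0.17 Å too long. On the character of the saddle point: the blind forecast that the transition state would be central holds: the saddle point is central. On the height of the barrier: the blind forecast of 30.0 kcal/mol for the barrier in electronic energy at B3LYP-D3/TZVP in the gas phase (above the reactant as the data set optimised it on its own) was 30.1 kcal/mol too low.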